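The reactant `N#C[C@H:5]([CH2:2]C(F)(F)F)[O:8][CH:9]=[O:4]` carries a cyano group on C5 and a trifluoromethyl group on C2, the carbon next to it. C5 also holds O8, the single-bonded oxygen of the ester group, and C9 of that group bears the carbonyl oxygen O4. H2 is one of the hydrogens on C2. The step as drawn is `N#C[C@H:5]([CH2:2]C(F)(F)F)[O:8][CH:9]=[O:4]>>N#C/[CH:5]=[CH:2]\C(F)(F)F.[O:8]=[CH:9][OH:4]`.

As drawn, from left to right, this step is an ester pyrolysis (syn elimination of an acid from a carboxylic or carbonic ester).

As drawn, H2-O4 forms, while H2-C2 and C5-O8 break. C2-C5 rises to a double bond, O8-C9 rises to a double bond, and C9-O4 drops to a single bond. The reacting atoms O4, C9, O8, C5, C2 and H2 form a ring of six atoms at the transition state.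

From these structures, the forecaster reasoned that the elimination would pass through a single transition state with no intermediate, so the path should run in one stage. It reasoned that the cyano group on C5 would disfavour cationic character at that carbon. The trifluoromethyl group on C2 should make H2 acidic, and the forecaster concluded that H2-C2 would change before C5-O8. The forecaster expected both groups to raise the barrier above that of a simple alkyl formate. It reasoned that the cationic component of the transition state would be destabilised, while the acidic hydrogen would partly compensate. The transition state should sit midway between reactant and product.

Unless something else is named, an energy here is an electronic energy at B3LYP-D3(BJ)/def2-SVP in the gas phase and a barrier is counted from the minimum at the reactant end of the path. The bond orders are of Wiberg's kind, in the IAO basis and the charges are IAO charges. Attention goes to H2 and O8: once 6% of the stretch of the path in which the bonds change lies behind, the electronic energy at B3LYP-D3(BJ)/def2-SVP in the gas phase has come to 17.3 kcal/mol above the minimum at the reactant end of the path; H2-O4 measures 1.78 Å (bond order 0.05), H2-C2 measures 1.09 Å (0.86), C5-O8 measures 1.56 Å (0.86).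

Where does the transition state lie? 51% of the stretch of the path in which the bonds change lies before the transition state. The blind forecast that the transition state would be central holds: at the transition state the three forming and breaking bonds stand, on average, at 54% of their change in bond order; under 40% counts as early and over 60% as late, so it is central; the per cent of the stretch measures something else, the place on the way. For the two bonds at H2, H2-C2 and H2-O4 are about equally far along at the transition state.

How high is the barrier? The calculation gives a 52.0 kcal/mol barrier at ωB97M-V/def2-TZVP//B3LYP-D3(BJ)/def2-SVP in the gas phase, in electronic energy, above the minimum at the reactant end of the path. The path itself has a 47.1 kcal/mol barrier at B3LYP-D3(BJ)/def2-SVP in the gas phase, in electronic energy, above the minimum at the reactant end of the path. The blind forecast of 47.0 kcal/mol for the barrier in electronic energy above the minimum at the reactant end of the path at B3LYP-D3(BJ)/def2-SVP in the gas phase lies 0.1 kcal/mol under the calculated value and counts as a hit.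

Do the three bonds change together or one after the other? H2-C2 has made half of its change by 49% of the stretch of the path in which the bonds change, C5-O8 has made half of its change by 50% of that stretch, and H2-O4 has made half of its change by 50% of that stretch. The blind forecast that H2-C2 would change before C5-O8 along the path stays open: the calculation does not settle it. As for the form of the path, the forecast that the path would run in one stage holds: along the path the bonds change in one stage.

The atoms to watch again are H2 and O8: once 94% of the stretch of the path in which the bonds change lies behind, the electronic energy at B3LYP-D3(BJ)/def2-SVP in the gas phase has come to 28.1 kcal/mol above the minimum at the reactant end of the path; H2-O4 measures 0.98 Å (bond order 0.77), H2-C2 measures 1.85 Å (0.06), C5-O8 measures 2.22 Å (0.07).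

From the point at 94% of that stretch the energy has 17.8 kcal/mol yet to fall to the minimum at the product end of the path. The calculation arrives at a 10.3 kcal/mol reaction energy at B3LYP-D3(BJ)/def2-SVP in the gas phase, in electronic energy, between the minima at the two ends of the path.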